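In `C/[C:6](=[NH+:2]/[CH2-:9])[CH2:7][C:1](=O)O>>C[C:6]([NH:2][CH2:9][C:1](=O)O)=[CH2:7]`, a methyl group sits on C6, C1 is the carbon of a carboxylic acid group, and C7 and C9 are both methylene carbons. Sorted by what happens to the bonds, this step stands with steps that start from one molecule, from a public data set, recomputed alike, in which likewise a carbon-carbon bond forms, a carbon-carbon bond breaks, a carbon-carbon single bond becomes a double bond and a carbon-nitrogen double bond becomes a single bond. In the steps of one class the same bonds change and the same ones share an atom; the members have at most 9 non-hydrogen atoms. The reactant is one open-chain molecule, neutral overall, drawn with separated formal charges. N2 bears a hydrogen and the positive charge and is doubly bonded to C6; C9, the methylene carbon on N2, bears the negative charge. The atoms C1, C7, C6, N2 and C9 make up a chain of five, with the carboxylic acid carbon at one end and the charged methylene at the other. C6 carries no hydrogen, and its three neighbours are the methyl group, C7 and N2. In this step C1-C7 breaks and C9-C1 forms, with the chain's two end atoms becoming bonded to each other. In the same step C6-C7 rises to a double bond. The product is an enamine without formal charges: its new carbon-carbon double bond ends in a terminal methylene at C7, N2 is an amine nitrogen with one hydrogen, and C9 bears the carboxylic acid group. Electronic energies in the gas phase, barriers from the minimum at the reactant end of the path; both levels on geometries from B3LYP-D3(BJ)/def2-SVP. From B3LYP-D3(BJ)/def2-SVP to ωB97M-V/def2-TZVP this step's barrier goes from 15.0 kcal/mol to 11.4 kcal/mol: by -3.6 kcal/mol. Of its class 38 steps are computed alike: for them that move has a median of +0.7 kcal/mol, and eight of ten lie between -3.6 kcal/mol and +3.0 kcal/mol: this step lies at the lower edge of that span. A median move of +0.7 kcal/mol against an allowance of 4.3 kcal/mol: on a next step of this class computed alike the median settles little; the barrier at B3LYP-D3(BJ)/def2-SVP with the median added came within that allowance of the barrier at ωB97M-V/def2-TZVP in eight of ten or more of these steps. If nothing is added, this step's barrier at B3LYP-D3(BJ)/def2-SVP is 3.6 kcal/mol off the one at ωB97M-V/def2-TZVP; with the median added the sum reads 15.7 kcal/mol and misses by 4.3 kcal/mol: within the allowance; on this step the median added makes the miss larger, not smaller. This step is one of the 38 steps counted.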